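The groups on and next to the reacting atoms can be read off `C[C@H](CC#N)[CH:5]=[O+:1][BH3-:7]>>C[C@H](CC#N)[CH2:5][O:1][BH2:7]`. The reactant is the adduct of borane and an aldehyde. Its formyl carbon C5 carries one hydrogen and is double-bonded to O1, which bears a formal positive charge and a single bond to B7. B7 bears a formal negative charge and three hydrogens, one of them H7. On its remaining side C5 is joined to a stereogenic carbon that carries a hydrogen, a methyl group and a methylene group, and the cyano group stands on that methylene group. One molecule goes over into one molecule, and no partner enters the step. H7 moves from boron to carbon: the B7-H7 bond breaks, the new H7-C5 bond forms, and C5-O1 drops to a single bond. The product has two hydrogens on C5, and neither O1 nor B7 carries a formal charge. We have computed 37 reactions of this reaction's class ourselves and counted them into a card (the numbers of one class's reactions, counted together); as drawn, each of them is a hydride shift from boron to carbon in the Lewis adduct of a borane and a carbonyl compound; without exception they start from the adduct of an aldehyde whose formyl group stands on a saturated carbon, and borane or dimethylborane, and have their barrier counted from that adduct, not from the free reactants. All energies here are electronic, at ωB97M-V/def2-TZVP//B3LYP-D3(BJ)/def2-SVP in the gas phase, and a barrier is measured from the minimum at the reactant end of the path. From 11.0 kcal/mol to 14.1 kcal/mol run the middle eight tenths of the card's barriers; the median of all is 13.3 kcal/mol. The card's test on itself: each member is left out in turn and given the median of the others; the mean absolute error is 0.9 kcal/mol, and 86% of the estimates lie within two kcal/mol. Made without this reaction, the estimate is 13.3 kcal/mol. The barrier that the calculation finds for this reaction is 12.5 kcal/mol. This barrier lies inside the span in which eight of ten of the card's barriers lie. The estimate stands 0.8 kcal/mol too high, which is about as large as the 0.9 kcal/mol that the card errs by on the mean. At the saddle point, the card has H7-C5 between 1.94 Å and 2.12 Å in eight of ten reactions and estimates 2.07 Å; calculated: 2.12 Å; the card has B7-H7 between 1.24 Å and 1.26 Å in eight of ten reactions and estimates 1.24 Å; calculated: 1.24 Å.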